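I start with what is drawn. The reactant `O=[C:8]1N[N:4]=[CH:9]C[NH:5]1` is a six-membered ring. C8 is a carbonyl carbon and carries two nitrogens: N5, which bears a hydrogen, and a second ring nitrogen that is also joined to N4. N4 is doubly bonded to C9. C9 carries one hydrogen and is joined to a methylene carbon, and that methylene carbon leads back to N5.

The product `O=[C:8]1N[N:4]1[C@H:9]1C[NH:5]1` holds two three-membered rings. One is made of C8, the unlabelled nitrogen and N4. The second is made of C9, the methylene carbon and N5. They are linked through the bond from N4 to C9.

Now the bond changes. N5-C9 forms. C8-N4 forms. N5-C8 breaks. C9-N4 drops to a single bond. The four reacting atoms make a ring of four at the transition state.

What would one expect from the drawing alone? The forecaster reasoned that the product would be costly with its carbonyl inside a three-membered ring. It reasoned that the reactant would give up the delocalisation between N5 and the carbonyl. The forecaster concluded that the barrier should be very high. It expected a late transition state with both new rings close to finished.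

On sequence, the forecaster argued that a carbonyl carbon should accept a nitrogen more readily than an imine carbon would. It therefore expected C8-N4 to change before N5-C8, because the new bond should create a tetrahedral centre that would weaken N5-C8. The forecaster pictured a single transition state but a path that would unfold in two stages, with the carbonyl addition expected in the opening stage and the rupture with aziridine closure expected afterwards.

I fix my conventions before walking the path. For energies, energies are given in electronic energy at B3LYP-D3(BJ)/def2-SVP in the gas phase, unless something else is named, and a barrier is counted from the minimum at the reactant end of the path. For bonds, bond orders are Wiberg bond orders in the IAO basis.

I go to the start of the stretch and look at the three bonds that are made or lost. The calculation gives this position: 1% into the stretch of the path in which the bonds change, the electronic energy at B3LYP-D3(BJ)/def2-SVP in the gas phase stands at 52.7 kcal/mol above the minimum at the reactant end of the path; N5-C9 is 1.97 Å long (bond order 0.10), C8-N4 is 2.14 Å long (0.02), N5-C8 is 1.43 Å long (1.08).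

Next I look near the top of the profile, at the same three bonds. There, 49% into that stretch the energy stands at 109.0 kcal/mol; N5-C9 is 1.51 Å long (bond order 0.82), C8-N4 is 1.81 Å long (0.42), N5-C8 is 1.75 Å long (0.56).

Where does the transition state sit? The calculation says that the transition state lies at 51% of the stretch of the path in which the bonds change. On its position, the blind forecast that the transition state would be late does not hold: judged by how far the bond changes have come, the transition state is central.

How high is the top? The calculation gives a 109.0 kcal/mol barrier in electronic energy above the minimum at the reactant end of the path at B3LYP-D3(BJ)/def2-SVP in the gas phase. Beside it, on the same geometries, stands a 101.3 kcal/mol barrier in electronic energy above the minimum at the reactant end of the path at ωB97M-V/def2-TZVP//B3LYP-D3(BJ)/def2-SVP in the gas phase. On the height, the blind forecast of 75.0 kcal/mol for the barrier in electronic energy above the minimum at the reactant end of the path at B3LYP-D3(BJ)/def2-SVP in the gas phase came out 34.0 kcal/mol too low.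

Do the two new bonds change as a pair? The calculation finds that along the path C8-N4 lags behind N5-C9. The midpoints say where: N5-C9 reaches half of its change at 28% of the stretch of the path in which the bonds change, and C8-N4 reaches half of its change at 55% of that stretch. So the forecast that the carbonyl addition would come before the aziridine closure does not hold. For the breaking bond, N5-C8 reaches half of its change at 48% of that stretch.

On the sequence, the blind forecast that C8-N4 would change before N5-C8 along the path has the numbers leaning against it: they put N5-C8 ahead, though not by enough on every measure for a firm call.

On the shape of the path, the forecast that the path would run in two stages does not hold: the path runs in one stage.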